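The forecaster could see the drawn structures, the bonds that change and what was asked of it, and it could see no number of the calculation. What it had in front of it was this step: `CC[N:4]=[N+:8]=[N-:2].Fc1ccccc1[C:6]#[CH:1]>>CC[n:4]1[n:8][n:2][c:6](-c2ccccc2F)[cH:1]1`. The step drawn here, read from left to right, is a 1,3-dipolar cycloaddition of an azide to an alkyne. Partner A is `CC[N:4]=[N+:8]=[N-:2]`, which bears N2, N4 and N8, and partner B is `[CH:1]#[C:6]c1ccccc1F`, which bears C1 and C6.

What can be read off the drawing? N4 carries the ethyl group, N8 is the central nitrogen of the chain, and N2 is its terminal nitrogen. C1 is the alkyne carbon that carries hydrogen, and C6 is the alkyne carbon that carries the fluorophenyl ring. The new bond N4-C1 forms at one end and the new bond N2-C6 forms at the other, so a ring of five atoms closes, made of N4, N8, N2, C6 and C1. In the drawn product the chain of three nitrogens is part of that ring, and the two alkyne carbons are ring atoms joined to each other. The ethyl group stays on N4, and the fluorophenyl ring stays on C6.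

How high should the climb be? The forecaster reasoned that the two partners were not strongly differentiated in electronic terms. It expected the loss of linearity at the alkyne to cost energy as well. The forecaster inferred a figure for the barrier from these two points.

How long should the new bonds be at the transition state? The forecaster expected both of them to be long. It reasoned that joining N4 to C1 would keep the ethyl group and the aryl ring apart. It expected N2-C6 to be slightly longer than N4-C1.

What should the transition state look like? The forecaster expected it to lie early, since the new bonds would be long and the alkyne would only be starting to bend. It also reasoned that forming the ring would be strongly exothermic.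

Now the calculation. The path has a single stage, and its saddle point shows a single imaginary frequency of 438i cm-1. The optimised structure there has N4-C1 at 2.08 Å at the transition state. The forecast of 2.20 Å for N4-C1 proved 0.12 Å too long, which counts as a hit. The second new bond comes out in the calculation as N2-C6 at 2.31 Å. The forecast of 2.35 Å for N2-C6 proved 0.04 Å too long, which counts as a hit. The path ends with N4-C1 at 1.36 Å at the product end of the path and N2-C6 at 1.37 Å.

Lengths are one view of the saddle point, and a second view comes next. The bond orders are of Wiberg's kind, in the IAO basis and the charges are IAO charges, at B3LYP-D3(BJ)/def2-SVP. In these terms the saddle point has a bond order of 0.33 for N4-C1 at the transition state and a bond order of 0.25 for N2-C6. Among the bonds that the partners bring with them, the computed structure shows a bond order of 1.43 for N4-N8, a bond order of 2.16 for N8-N2 and a bond order of 2.49 for C1-C6. On average the two forming bonds stand at 22% of their change in bond order, with a synchronicity of 0.84 at the transition state. The blind forecast that the transition state would be early holds: this is an early transition state.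

Does charge pass between the partners? Partner A has given up 0.06 e of charge at the transition state, and partner B has taken up 0.06 e of charge at the transition state. Within partner A, the path starts with a charge of -0.30 e on N4 at the reactant end of the path and a charge of -0.20 e on N2. The saddle point carries a charge of -0.19 e on N4 at the transition state and a charge of -0.15 e on N2.

The energies come next. The setting, unless another is named: electronic energy, ωB97M-V/def2-TZVP//B3LYP-D3(BJ)/def2-SVP, the gas phase, with a barrier measured from the separated molecules. Between the separate partners, the frontier orbitals show a gap of 5.7 eV from the HOMO of partner A to the LUMO of partner B at B3LYP-D3(BJ)/def2-SVP and a gap of 5.9 eV from the HOMO of partner B to the LUMO of partner A at B3LYP-D3(BJ)/def2-SVP. For the whole step the calculation has a -78.1 kcal/mol reaction energy between the separate, relaxed molecules of the two sides, in electronic energy at ωB97M-V/def2-TZVP//B3LYP-D3(BJ)/def2-SVP in the gas phase.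

What does it cost to bring the two partners into the shape of the transition state? The electronic distortion energy of partner B at B3LYP-D3(BJ)/def2-SVP in the gas phase, 8.3 kcal/mol, is smaller than that of partner A, 17.6 kcal/mol. The 17.6 kcal/mol of electronic energy to distort partner A, the 8.3 kcal/mol of electronic energy to distort partner B and the electronic interaction energy of -11.4 kcal/mol between them add up to the barrier of 14.5 kcal/mol in electronic energy above the separated molecules at B3LYP-D3(BJ)/def2-SVP in the gas phase. For the barrier itself, the calculation arrives at a barrier of 19.7 kcal/mol above the separated molecules, in electronic energy at ωB97M-V/def2-TZVP//B3LYP-D3(BJ)/def2-SVP in the gas phase. The blind forecast of 24.0 kcal/mol for the barrier in electronic energy above the separated molecules at ωB97M-V/def2-TZVP//B3LYP-D3(BJ)/def2-SVP in the gas phase proved 4.3 kcal/mol too high.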